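Two molecules are drawn: a branched diene whose inner carbons carry a methyl and an ethyl group, and formaldehyde. The whole change is `CC[C:6]([C:3](C)=[CH2:1])=[CH2:7].[CH2:5]=[O:9]>>CC[C:6]1=[C:3](C)[CH2:1][CH2:5][O:9][CH2:7]1`. The product is a six-membered ring holding one oxygen and one double bond. The bonds that form are C1-C5 and C7-O9, and no bond breaks.

In the calculation the reactant end of the path is one complex in which the two partners lie side by side.

In the order reactant end of the path, transition state, product end, the bonds that change have these Wiberg orders (IAO basis, at B3LYP-D3(BJ)/def2-SVP): C1-C5 0.02, 0.49, 1.00; C7-O9 0.00, 0.31, 0.98; C3-C6 1.04, 1.33, 1.82; C1-C3 1.86, 1.39, 1.01; C6-C7 1.88, 1.51, 1.00; C5-O9 1.98, 1.47, 0.97.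

C1 is the methylene end of the diene next to the methyl-bearing carbon, and C5 is the carbon of formaldehyde; C7 is the methylene end next to the ethyl-bearing carbon, and O9 is the carbonyl oxygen. By the computed orders, at the transition state C1-C5, which forms, has gone through 48% of its change in bond order, the most among the bonds that form or break, and C7-O9, which forms, through 32%, the least.

Over the bonds that form or break (C1-C5 and C7-O9), and not over those that only change their order, the synchronicity at the transition state comes to 0.80; at 1 all of them would have gone through the same share of their change in bond order.

Again reactant end, transition state, product end of the path: the labelled atoms' IAO charges, at B3LYP-D3(BJ)/def2-SVP, in e: C1 -0.32, -0.28, -0.25; C3 0.03, 0.06, 0.00; C6 0.02, -0.03, -0.03; C7 -0.29, -0.14, -0.03; C5 0.15, 0.04, -0.03; O9 -0.35, -0.45, -0.39.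

C5 and O9 are the two atoms of the carbonyl group, joined to each other by a double bond in the drawing. The calculation finds that on the way to the transition state C5 and O9 have become more negative by 0.11 e and 0.10 e: the two largest such shifts among the labelled atoms.

C7 is the diene carbon that ends up bonded to the ring oxygen. For this methylene carbon, on the way to the transition state C7 has become more positive by 0.15 e: the largest such shift among the labelled atoms.

Reactant end of the path, transition state, product end: in that order, the sum of the Wiberg orders of the changing bonds that end at one atom: C5 (C1-C5 and C5-O9): 2.00, 1.96, 1.97, all three within 0.10 of each other; O9 (C7-O9 and C5-O9): 1.98, 1.78, 1.95, the transition state's the lowest of the three; C7 (C7-O9 and C6-C7): 1.88, 1.82, 1.98, the transition state's neither the lowest nor the highest of the three by as much as 0.10.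

For the closing of the ring by C1-C5 and C7-O9 the computed saddle point stands at a barrier in electronic energy above the separated molecules at ωB97M-V/def2-TZVP//B3LYP-D3(BJ)/def2-SVP in the gas phase that comes to 22.3 kcal/mol.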